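`Br[C:8]([CH:2]=[CH2:1])=[CH2:4].O=C[C:9](Cl)=[CH2:5]`

The ring of atoms in which the bonds change has six members, C1, C2, C8, C4, C5 and C9, in the reaction `Br[C:8]([CH:2]=[CH2:1])=[CH2:4].O=C[C:9](Cl)=[CH2:5]>>O=C[C@@:9]1(Cl)[CH2:1][CH:2]=[C:8](Br)[CH2:4][CH2:5]1`. One molecule is an open-chain diene. Its four carbons run C1, C2, C8, C4, with a double bond at each end of the chain. C1 and C4 are methylene ends, C2 is an inner carbon with one hydrogen, and C8 is the inner carbon that bears bromine. The other molecule is an alkene with its double bond between C9 and C5. C5 is a methylene end, and C9 bears chlorine and a formyl group. Two bonds form and none breaks: C1 joins C9 in the new bond C1-C9, and C4 joins C5 in the new bond C4-C5. C1-C2, C8-C4 and C9-C5 each drop to a single bond, and C2-C8 rises to a double bond. The transition state is endo, and s-cis at the carbonyl group on C9. The product has a new six-membered carbon ring. In it, C9 now bears chlorine and the formyl group along with its ring neighbours C1 and C5, while C1, C4 and C5 are methylene carbons of the ring.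

Of this reaction's class 42 reactions are computed by us and summarised on a card (the numbers of one class's reactions, counted together); each is, as drawn, a Diels-Alder reaction; without exception they pair a 2-substituted open-chain diene with a 1,1-disubstituted alkene; where a reaction has more than one path, the card counts the one that puts the dienophile's carbonyl, cyano or nitro group endo (under the diene, towards its two inner carbons) and places the carbon that bears it 1,4 to the diene's substituted carbon on the new ring. Electronic energies throughout, at ωB97M-V/def2-TZVP//B3LYP-D3(BJ)/def2-SVP in the gas phase; barriers are measured from the separated molecules. With 16.1 kcal/mol as their median, eight of ten of the card's barriers fall between 12.9 kcal/mol and 18.7 kcal/mol. The card's test on itself: each member is left out in turn and given the median of the others; the mean absolute error is 1.8 kcal/mol, and 60% of the estimates lie within two kcal/mol. This reaction's own estimate, made without it, is 16.2 kcal/mol. Calculated, this reaction's barrier is 15.5 kcal/mol. This reaction's barrier falls inside the span of eight of ten of the card's barriers. The estimate missed by 0.7 kcal/mol, too high; that is smaller than the card's mean error of 1.8 kcal/mol. At the saddle point, for C1-C9 eight of ten of the card's reactions have 2.52 Å to 2.87 Å, the card estimates 2.69 Å, and the calculation gives 2.74 Å; for C4-C5 eight of ten of the card's reactions have 1.97 Å to 2.08 Å, the card estimates 2.02 Å, and the calculation gives 2.01 Å. C1-C9 is the longer of the two forming bonds in the card's estimate and in the calculation alike.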